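`CO[C@@H:6]1[CH:8]=[C:1](c2ccccn2)[C:2]1=O`

Let me read the ring. I count four carbons in it: C1, C2, C6 and C8. C6 carries a methoxy group and one hydrogen. C1 carries a pyridyl ring. C2 is the carbonyl carbon. C8 carries one hydrogen and sits between C1 and C6. C1-C8 is the double bond of the ring, and C2-C6 is a plain single bond. So the methoxy group stands on one end of that single bond, and the carbonyl stands on the other. The pyridyl ring stands on the carbon next to the carbonyl. Its own atoms appear in none of the bonds that change.

I write the step out as drawn: `CO[C@@H:6]1[CH:8]=[C:1](c2ccccn2)[C:2]1=O>>CO/[CH:6]=[CH:8]/[C:1](c1ccccn1)=[C:2]=O`.

I read the right side against the left. The four-membered ring is gone. I now find an open chain: C6, C8, C1 and C2 in a row, with the methoxy oxygen on one end and the carbonyl oxygen on the other. C2-C6 breaks. C8-C6 rises to a double bond. C1-C8 drops to a single bond. C2-C1 rises to a double bond. One bond breaks and none forms. The other three only change their order.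

As drawn, from left to right, this step is an electrocyclic ring opening of a cyclobutenone to a vinylketene.

Before any number, I take the forecast made from the structures alone. The forecaster reasoned that the whole change would run as one concerted motion with no intermediate. It thought that the methoxy group would rotate outward as the ring opened. The forecaster argued that this sense of rotation would stabilise the transition state. It reasoned that the pyridyl group would conjugate with the forming ketene and pull the barrier down further. The forecaster concluded that the two groups should make the climb easier. It guessed a figure for the barrier on that reasoning. The forecaster pictured the rotation as partway done at the transition state. It concluded that the transition state would be central.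

Now I walk the path from the ring end. I fix my terms at the start. What follows is electronic energy at B3LYP-D3(BJ)/def2-SVP in the gas phase wherever nothing else is named, with each barrier counted from the minimum at the reactant end of the path. By bond order is meant the Wiberg bond order in the IAO basis, by charge the IAO charge.

I commit to one bond to watch. It is C2-C6, the only one on my list that breaks. I look at it on the climb. 24% into the stretch of the path in which the bonds change, the electronic energy at B3LYP-D3(BJ)/def2-SVP in the gas phase stands at 11.5 kcal/mol above the minimum at the reactant end of the path; C2-C6 is 1.75 Å long (bond order 0.77).

Next I go to the top of the path. Where does the transition state lie? The transition state comes at 55% of the stretch of the path in which the bonds change. The blind forecast that the transition state would be central holds: judged by how far the bond changes have come, the transition state is central.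

How high is that top? The climb comes out as a barrier in electronic energy above the minimum at the reactant end of the path at B3LYP-D3(BJ)/def2-SVP in the gas phase that comes to 20.7 kcal/mol. Beside it stands a barrier in electronic energy above the minimum at the reactant end of the path at ωB97M-V/def2-TZVP//B3LYP-D3(BJ)/def2-SVP in the gas phase that comes to 24.9 kcal/mol. On the height of the climb, the blind forecast of 25.0 kcal/mol for the barrier in electronic energy above the minimum at the reactant end of the path at B3LYP-D3(BJ)/def2-SVP in the gas phase lies 4.3 kcal/mol over the calculated value.

I go over the top and look at the same bond again. 74% into the stretch of the path in which the bonds change, the electronic energy at B3LYP-D3(BJ)/def2-SVP in the gas phase stands at 15.5 kcal/mol above the minimum at the reactant end of the path; C2-C6 is 2.27 Å long (bond order 0.18). At 74% of that stretch the path is not yet at its end: the energy there lies 21.0 kcal/mol above the minimum at the product end of the path. The calculation gives a reaction energy of -5.5 kcal/mol in electronic energy between the minima at the two ends of the path at B3LYP-D3(BJ)/def2-SVP in the gas phase.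

And the path as a whole? The blind forecast that the path would run in one stage holds: the path has a single stage.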